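`C[CH:9]=[N+:6]=[N-:5].COC[C:8](C)=[S:7]`

Look at the two partners as drawn, and start with what sits on the reacting atoms. In the diazo compound, C9 carries a methyl group and one hydrogen, and it is joined to N6, the central nitrogen, with its formal positive charge. The terminal nitrogen, N5, bears the formal negative charge. In the other partner, C8 carries a methyl group and a methylene carbon that bears a methoxy group, and S7 is bonded to C8 alone.

Written out, the reaction is `C[CH:9]=[N+:6]=[N-:5].COC[C:8](C)=[S:7]>>COC[C@:8]1(C)[N:5]=[N:6][C@H:9](C)[S:7]1`. As drawn, from left to right, this step is a 1,3-dipolar cycloaddition of a diazo compound to a thiocarbonyl group.

Now read the product ring, going round it atom by atom. C8 is bonded to N5, N5 to N6, N6 to C9, C9 to S7, and S7 back to C8. You can see that C9-S7 forms and that N5-C8 forms. Sulfur thus ends up on the diazo carbon, and the terminal nitrogen on the thiocarbonyl carbon. S7-C8 drops to a single bond, and so does C9-N6. The product carries no formal charges. What can you not read off the drawing? You cannot read the height of the climb, the place of the transition state, or how the two new bonds keep pace, and for those you need the calculation.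

Two conventions come in at this stage. By bond order is meant the Wiberg bond order in the IAO basis. Energies are given in electronic energy at B3LYP-D3(BJ)/def2-SVP in the gas phase, unless something else is named, and a barrier is counted from the complex of the two partners.

Keep your eyes on the pairs C9 and S7, N5 and C8: at 24% of the stretch of the path in which the bonds change the electronic energy at B3LYP-D3(BJ)/def2-SVP in the gas phase is 5.0 kcal/mol above the complex of the two partners, with C9-S7 at 2.66 Å (bond order 0.15), N5-C8 at 2.46 Å (0.16).

Where does the transition state lie? The transition state comes at 39% of the stretch of the path in which the bonds change.

And how far have the bond changes come there? Judged by how far the bond changes have come at the transition state, 29% on average (under 40% early, over 60% late), the transition state is early; the per cent of the stretch says where it lies on the way, which is another measure.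

How high is the climb? The calculation gives a 6.3 kcal/mol barrier in electronic energy above the complex of the two partners at B3LYP-D3(BJ)/def2-SVP in the gas phase. Beside it stands a 7.8 kcal/mol barrier in electronic energy above the complex of the two partners at ωB97M-V/def2-TZVP//B3LYP-D3(BJ)/def2-SVP in the gas phase.

Go on to the same four atoms, C9, S7, N5 and C8, on the other side of the saddle point: at 74% of the stretch of the path in which the bonds change the electronic energy at B3LYP-D3(BJ)/def2-SVP in the gas phase is 6.0 kcal/mol below the complex of the two partners, with C9-S7 at 2.16 Å (bond order 0.74), N5-C8 at 1.87 Å (0.69).

The point at 74% of that stretch is not the path's end: its energy stands 21.7 kcal/mol above the minimum at the product end of the path. The step as a whole has a -27.7 kcal/mol reaction energy in electronic energy between the minima at the two ends of the path at B3LYP-D3(BJ)/def2-SVP in the gas phase.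

Do C9-S7 and N5-C8 change together, or one after the other? Along the path C9-S7 and N5-C8 change together. For steps of this kind the more reliable ωB97M-V/def2-TZVP puts the reaction energy about 8 kcal/mol lower than B3LYP-D3(BJ)/def2-SVP does, which would make it about -36 kcal/mol for this step.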